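Which atoms make up the ring in which the bonds change? The step as drawn holds the answer: `Br[C:5]([CH:3]=[CH2:4])=[CH2:2].Fc1cccc(C[CH:7]=[O:9])c1>>Fc1cccc(C[C@@H:7]2[CH2:2][C:5](Br)=[CH:3][CH2:4][O:9]2)c1`. C2, C5, C3 and C4 belong to `[CH2:4]=[CH:3][C:5](=[CH2:2])Br`, and C7 and O9 are the carbon and the oxygen of the aldehyde group in `[O:9]=[CH:7]Cc1cccc(F)c1`. What has to be known next is which bonds are made. C2-C7 forms and C4-O9 forms, two new bonds between the ends of the chain C2, C5, C3, C4 and the two atoms of the aldehyde group. C2-C5 drops to a single bond. C3-C4 drops to a single bond. C7-O9 drops to a single bond. C5-C3 rises to a double bond, and C5 keeps its bromine. The step drawn here, read from left to right, is a hetero-Diels-Alder reaction of a diene with a heterodienophile. At the saddle point the reacting atoms form a ring of six atoms, and the shape is endo.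

Where do these structures come from? The saddle point and the minima on both sides were optimised at B3LYP-D3(BJ)/def2-SVP, and every other level here is a single point on those geometries. A barrier is always a barrier at some level. How much of this one depends on the level, and in which direction? Unless the sentence names something else, read every energy as electronic energy at B3LYP-D3(BJ)/def2-SVP in the gas phase and every barrier as measured from the separated molecules.

Take the basis set on its own: going from B3LYP-D3(BJ)/def2-SVP to B3LYP-D3(BJ)/6-31G(d)//B3LYP-D3(BJ)/def2-SVP, in electronic energy in the gas phase, moves the barrier, counted from the separated molecules, by 0.7 kcal/mol: the two values count as about the same. Next comes a level that differs in both functional and basis set: going from B3LYP-D3(BJ)/def2-SVP to PBE0-D3(BJ)/def2-TZVP//B3LYP-D3(BJ)/def2-SVP, in electronic energy in the gas phase, raises the barrier, counted from the separated molecules, by 1.2 kcal/mol. The third level also differs in both: going from B3LYP-D3(BJ)/def2-SVP to ωB97M-V/def2-TZVP//B3LYP-D3(BJ)/def2-SVP, in electronic energy in the gas phase, raises the barrier, counted from the separated molecules, by 6.0 kcal/mol. The last one keeps the basis set of the geometry's own level: going from B3LYP-D3(BJ)/def2-SVP to ωB97X-D/def2-SVP//B3LYP-D3(BJ)/def2-SVP, in electronic energy in the gas phase, raises the barrier, counted from the separated molecules, by 3.4 kcal/mol.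

A shift leaves the height itself open. How high is the barrier at each level? One set of structures, the saddle point and the minima on both sides as optimised at B3LYP-D3(BJ)/def2-SVP, gives a barrier in electronic energy above the separated molecules in the gas phase of 18.1 kcal/mol at B3LYP-D3(BJ)/def2-SVP, 17.4 kcal/mol at B3LYP-D3(BJ)/6-31G(d), 19.3 kcal/mol at PBE0-D3(BJ)/def2-TZVP, 24.1 kcal/mol at ωB97M-V/def2-TZVP and 21.5 kcal/mol at ωB97X-D/def2-SVP.

Now the other end of the path. How much energy lies between the two sides of the drawn step? The calculation starts from a -29.6 kcal/mol reaction energy at B3LYP-D3(BJ)/def2-SVP in the gas phase, in electronic energy, between the separate, relaxed molecules of the two sides. The exchange of basis set brings a -30.1 kcal/mol reaction energy at B3LYP-D3(BJ)/6-31G(d)//B3LYP-D3(BJ)/def2-SVP in the gas phase, in electronic energy, between the separate, relaxed molecules of the two sides. The next level in the same order yields a -33.2 kcal/mol reaction energy at PBE0-D3(BJ)/def2-TZVP//B3LYP-D3(BJ)/def2-SVP in the gas phase, in electronic energy, between the separate, relaxed molecules of the two sides. Then come a -30.1 kcal/mol reaction energy at ωB97M-V/def2-TZVP//B3LYP-D3(BJ)/def2-SVP in the gas phase, in electronic energy, between the separate, relaxed molecules of the two sides and a -35.6 kcal/mol reaction energy at ωB97X-D/def2-SVP//B3LYP-D3(BJ)/def2-SVP in the gas phase, in electronic energy, between the separate, relaxed molecules of the two sides.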